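You asked: how high is the barrier of this step, when several different numbers get quoted for one and the same saddle point?

Let us start with the drawn structures, before any energy. In `C[C:2](=[C:5]=O)[Si](C)(C)C`, C2 carries one methyl group and one trimethylsilyl group. C2 is double-bonded to C5, and C5 is double-bonded to its oxygen. The partner is formaldehyde, `[CH2:6]=[O:7]`, where C6 is double-bonded to O7 and nothing but hydrogen sits on C6. The product, `C[C@@:2]1([Si](C)(C)C)[CH2:6][O:7][C:5]1=O`, holds a four-membered ring. C2-C6 and C5-O7 are the new bonds, while C2-C5 drops to a single bond and C6-O7 drops to a single bond.

What would one expect from this alone? The forecaster reasoned that O7 should attack the electrophilic C5 while C2 bonds to C6 in a single step. One would expect the silyl and methyl groups to make C2 a somewhat better nucleophilic end. The forecaster thought that formaldehyde should be an easy partner with no substituent to hinder its approach. The forecaster argued that its oxygen would be a weak nucleophile and that some activation should remain. For the overall energy, trading two pi bonds for two sigma bonds should be strongly favourable. The four-membered ring and the substituted C2 should pay back part of that gain.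

Now we need a number, and a number needs a convention: barriers are counted from the separated molecules; unless something else is named they are given in electronic energy, in the gas phase, at ωB97M-V/def2-TZVP//B3LYP-D3(BJ)/def2-SVP. On that footing, the calculation gives a barrier of 25.2 kcal/mol in electronic energy above the separated molecules at ωB97M-V/def2-TZVP//B3LYP-D3(BJ)/def2-SVP in the gas phase. The blind forecast of 27.0 kcal/mol for the barrier in electronic energy above the separated molecules at ωB97M-V/def2-TZVP//B3LYP-D3(BJ)/def2-SVP in the gas phase lies 1.8 kcal/mol over the calculated value and counts as a hit.

Turning to the product side, the calculation finds a reaction energy of -32.2 kcal/mol in electronic energy between the separate, relaxed molecules of the two sides at ωB97M-V/def2-TZVP//B3LYP-D3(BJ)/def2-SVP in the gas phase. The blind forecast of -32.0 kcal/mol for the reaction energy in electronic energy between the separate, relaxed molecules of the two sides at ωB97M-V/def2-TZVP//B3LYP-D3(BJ)/def2-SVP in the gas phase lies 0.2 kcal/mol over the calculated value and counts as a hit.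

So far we have one number for the barrier. Now keep the geometries in place and change the electronic method alone: the barrier in electronic energy above the separated molecules in the gas phase, always with the saddle point and the minima on both sides as optimised at B3LYP-D3(BJ)/def2-SVP, comes to 24.8 kcal/mol at B3LYP-D3(BJ)/def2-SVP, 24.4 kcal/mol at M06-2X/6-31G(d), 26.5 kcal/mol at M06-2X/def2-TZVP, 27.8 kcal/mol at ωB97X-D/def2-TZVP and 25.2 kcal/mol at ωB97M-V/def2-TZVP. Each entry can also be read as a shift from the method that produced the geometries. For the small basis set, set against B3LYP-D3(BJ)/def2-SVP, M06-2X/6-31G(d)//B3LYP-D3(BJ)/def2-SVP moves the barrier, counted from the separated molecules, by 0.4 kcal/mol, which counts as about the same, both in electronic energy in the gas phase. Moving on to the triple-zeta basis, set against B3LYP-D3(BJ)/def2-SVP, M06-2X/def2-TZVP//B3LYP-D3(BJ)/def2-SVP raises the barrier, counted from the separated molecules, by 1.7 kcal/mol, both in electronic energy in the gas phase. The remaining functional gives the third case: set against B3LYP-D3(BJ)/def2-SVP, ωB97X-D/def2-TZVP//B3LYP-D3(BJ)/def2-SVP raises the barrier, counted from the separated molecules, by 2.9 kcal/mol, both in electronic energy in the gas phase.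

The last thing to vary is the surroundings, with two continuum treatments for each of two solvents. Take one solvent: going from the gas phase to a conductor-like polarizable continuum model of toluene at B3LYP-D3(BJ)/def2-SVP, in electronic energy, lowers the barrier, counted from the separated molecules, by 1.1 kcal/mol, and going from the gas phase to the SMD (solvation model based on density) continuum model of toluene at B3LYP-D3(BJ)/def2-SVP, in electronic energy, lowers the barrier, counted from the separated molecules, by 1.5 kcal/mol. With the second solvent, going from the gas phase to a conductor-like polarizable continuum model of acetonitrile at B3LYP-D3(BJ)/def2-SVP, in electronic energy, lowers the barrier, counted from the separated molecules, by 2.1 kcal/mol, and going from the gas phase to the SMD (solvation model based on density) continuum model of acetonitrile at B3LYP-D3(BJ)/def2-SVP, in electronic energy, lowers the barrier, counted from the separated molecules, by 2.8 kcal/mol.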